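Before any energy is trusted, what do the drawings themselves commit to? In `C[Se@:2](=[O:4])[C:6](C)(C(CC#N)CC#N)[CH3:5]` the selenium atom Se2 carries a methyl group, the oxygen O4 and the carbon C6. C6 in turn carries two methyl groups, one of them labelled C5, and a methine carbon with two cyanomethyl arms. That gives two kinds of hydrogen on the carbons next to C6: the methyl hydrogens and the single methine hydrogen. Each cyano group stands one carbon out from the methine carbon.

Which bonds change on each branch of this fork? The methyl hydrogen path is drawn as `C[Se@:2](=[O:4])[C:6](C)(C(CC#N)CC#N)[CH3:5]>>C[Se:2][OH:4].C[C:6](C(CC#N)CC#N)=[CH2:5]`. H5-O4 forms, H5-C5 and C6-Se2 break, C5-C6 rises to a double bond and Se2-O4 drops to a single bond. The methine hydrogen path is drawn as `C[Se@@:2](=[O:4])[C:6](C)(C)[CH:1](CC#N)CC#N>>C[Se:2][OH:4].C[C:6](C)=[C:1](CC#N)CC#N`. This drawing shows the mirror image of the reactant drawn for the methyl hydrogen path, but either enantiomer can take either path. Its labels name the methine carbon C1, and the hydrogen on that carbon is called H1. H1-O4 forms, H1-C1 and C6-Se2 break, C1-C6 rises to a double bond and Se2-O4 drops to a single bond. In the transition state of either path the reacting atoms form a ring of five atoms. The selenium fragment leaves as `C[Se]O` on both paths. The alkene is `C=C(C)C(CC#N)CC#N` from the methyl hydrogen and `CC(C)=C(CC#N)CC#N` from the methine hydrogen.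

What should the structures alone lead one to look for? The forecaster reasoned that H1-C1 would be the weaker carbon-hydrogen bond. It argued that the two cyanomethyl groups would make H1 more acidic. It thought that the more substituted alkene would already help at the transition state. Against this the forecaster expected that the methyl groups on C6 and the arms on C1 would stand in the way of O4 reaching H1. It reasoned that the arms could rotate away. The forecaster judged that the methine hydrogen path would have the lower barrier, and it guessed a figure for the gap.

Here the level is ωB97M-V/def2-TZVP//B3LYP-D3(BJ)/def2-SVP in the gas phase, energies are told in electronic energy and a barrier is measured from the reactant at its lowest located minimum, save where something else is named. On the ordering of the two paths, the blind forecast that the methine hydrogen path would have the lower barrier holds: the barrier in electronic energy above the reactant at its lowest located minimum at ωB97M-V/def2-TZVP//B3LYP-D3(BJ)/def2-SVP in the gas phase on the methine hydrogen path, 21.7 kcal/mol, is lower than that on the methyl hydrogen path, 22.9 kcal/mol. The blind forecast of 2.0 kcal/mol for the gap by which the methine hydrogen path would lie below the other, both barriers taken in electronic energy above the reactant at its lowest located minimum at ωB97M-V/def2-TZVP//B3LYP-D3(BJ)/def2-SVP in the gas phase, came out 0.8 kcal/mol too large, which counts as a hit.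

What has to be stated outright is the result between the two. The methine hydrogen path is favoured over the methyl hydrogen path, of the paths computed, and the barrier in electronic energy above the reactant at its lowest located minimum at ωB97M-V/def2-TZVP//B3LYP-D3(BJ)/def2-SVP in the gas phase of the methyl hydrogen path lies 1.2 kcal/mol above that of the methine hydrogen path.

Does the product side separate the paths? The two alkenes are different molecules, and their energies have to be looked at. The reaction energy in electronic energy between the separate, relaxed molecules of the two sides at ωB97M-V/def2-TZVP//B3LYP-D3(BJ)/def2-SVP in the gas phase on the methine hydrogen path, -0.5 kcal/mol, and that on the methyl hydrogen path, -0.7 kcal/mol, are about the same.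

And the transition states themselves: where on the path do they stand, and how is the change shared among the bonds? By bond order is meant the Wiberg bond order in the IAO basis, by charge the IAO charge, at B3LYP-D3(BJ)/def2-SVP. The transition state is central in both paths. Is the moving hydrogen bound closer to one partner than to the other? At the transition state of the methyl hydrogen path, H5-C5 and H5-O4 are about equally far along. H1-C1 and H1-O4 are about equally far along at the transition state of the methine hydrogen path.

What of the atoms and bonds that the two paths have in common? The two paths are about the same in the mean share of their change in bond order that the three forming and breaking bonds have made, the charge on C6, the charge on Se2, the charge on O4 and the synchronicity, all at the transition state.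

Two atoms are still open to question: the moving hydrogen and the carbon it leaves. What charges do they carry? The calculation places 0.23 e on H5 at the transition state of the methyl hydrogen path and -0.44 e on C5. Beside these stand 0.23 e on H1 at the transition state of the methine hydrogen path and -0.14 e on C1.

One doubt remains: how far does the ordering hang on the level used for the energies? The barrier in electronic energy above the reactant at its lowest located minimum at B3LYP-D3(BJ)/def2-SVP in the gas phase on the methine hydrogen path, 12.5 kcal/mol, is lower than that on the methyl hydrogen path, 14.3 kcal/mol.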